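`CC[N+:4](=[CH2:6])[O-:5].C/[CH:8]=[N:9]/C`

The ring in which the bonds change has five atoms at the saddle point: C6, N4, O5, C8 and N9. These atoms come from the two molecules of `CC[N+:4](=[CH2:6])[O-:5].C/[CH:8]=[N:9]/C>>CC[N:4]1[CH2:6][N:9](C)[C@H:8](C)[O:5]1`. The step drawn here, read from left to right, is a 1,3-dipolar cycloaddition of a nitrone to an imine.

What does the nitrone bring to that ring? The nitrone `[CH2:6]=[N+:4]([O-:5])CC` contributes three atoms in a row. C6 is a methylene end, with two hydrogens and no other group. It is doubly bonded to N4, which carries the formal positive charge. N4 also bears the ethyl group, joined through that group's methylene carbon, and it is singly bonded to O5. O5 carries the formal negative charge and has no further substituent.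

What does the imine bring? The imine `C/[CH:8]=[N:9]/C` contributes two atoms, joined by a double bond. C8 bears a methyl group and one hydrogen. N9 bears a methyl group. Neither atom carries a formal charge.

Which atoms join, and what happens to the bonds between them? The labels pair the ends: the methylene carbon of the nitrone meets the nitrogen of the imine, and the oxygen of the nitrone meets the carbon of the imine. C6-N9 forms and O5-C8 forms, and these are the two new bonds. C6-N4 drops to a single bond, and N9-C8 drops to a single bond. Nothing breaks as drawn: N4 and O5 are joined on both sides of the arrow. The formal charges on N4 and O5 are gone from the drawn product.

What stands on the product's ring? The product `CC[N:4]1[CH2:6][N:9](C)[C@H:8](C)[O:5]1` is a saturated ring of five atoms. Going round it, the atoms run N4, C6, N9, C8, O5 and back to N4. N4 keeps the ethyl group. C6 is a methylene group between the two nitrogens, N4 and N9. N9 keeps its methyl group. C8 lies between N9 and O5 and keeps its methyl group and its hydrogen, and it is drawn as a stereocentre with one configuration.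

How is the arrangement at the saddle point named? It is exo.

At B3LYP-D3(BJ)/def2-SVP in the gas phase: electronic energies, counted from the complex of the two partners; a bond's progress is the share made of its change in Wiberg bond order between the path's two ends. The barrier comes to 13.8 kcal/mol, the reaction energy to -14.5 kcal/mol. At the saddle point C6-N9 measures 1.95 Å (bond order 0.45) and O5-C8 measures 2.14 Å (bond order 0.32). There the two forming bonds have come 39% of their way on the mean; in its class, 39 steps computed alike, the median is 44% and eight of ten lie between 39% and 47%: this step lies at the lower edge of that span, within a point of its end. Of these steps the half with a reaction energy of -12.6 kcal/mol or under has its saddle points at a median of 43%, the other half at 46%: in this class the bonds have come less far at the saddle points of the more downhill steps; this step is of the more downhill half. Beside two other classes computed alike, from the most downhill on, each with its median reaction energy and the median of how far the bonds have come at its saddle points: 74 steps of the kind a 1,2-shift of hydrogen in a singlet carbene: -53.6 kcal/mol, 48%; this step's own class, 39 steps: -12.6 kcal/mol, 44%; 82 steps of the kind a loss of dihydrogen from a cyclohexa-1,4-diene to an arene: -2.6 kcal/mol, 48%. In this step's class the bonds have come within 5 points of the class's median in eight of ten or more of the steps: so much to allow for on a next step of the class; less far the more downhill that next step is.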